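The groups around the reacting atoms can be read straight off the drawing of this step: `[O:5]=[CH2:2].C=[CH:1][N:9](N)OC>>C=[CH:1][O:5][CH2:2][N:9](N)OC`. By its class are meant the steps of two public data sets, computed anew, that share its pattern of bonds formed, broken and changed in order between the same elements. Formaldehyde is one partner: C2 carries two hydrogens and a double bond to O5, and O5 carries nothing else. The other partner is built around N9, a nitrogen with three different groups on it: an amino group, a methoxy group and a vinyl group. The vinyl group is attached through C1, which carries one hydrogen and a double bond to an unlabelled methylene end. Neither partner has a formal charge, and neither contains a ring as drawn. The amino group, the methoxy group and the methylene end appear unchanged on both sides of the arrow.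

Four labelled atoms take part. N9 gives up C1 and takes on C2, while O5, bound to C2 alone in formaldehyde, takes on C1. So C2-N9 forms, C1-O5 forms and N9-C1 breaks: two new bonds and one lost, and the two partners become a single molecule. C2-O5 drops to a single bond. At the saddle point the reacting atoms C1, O5, C2 and N9 form a ring of four atoms. In the product, O5 is an ether oxygen joining C1 and C2. C1 keeps its hydrogen and its double bond to the methylene end and now bears O5 in the place of N9. C2 is a methylene carbon bearing O5 and N9, and N9 keeps its amino and methoxy groups.

Barriers from the separated molecules, in electronic energy, in the gas phase, on geometries optimised at B3LYP-D3(BJ)/def2-SVP. This step's barrier reads 47.1 kcal/mol at M06-2X/def2-TZVP and 47.7 kcal/mol at ωB97M-V/def2-TZVP, a move by +0.6 kcal/mol. The 121 steps of its class computed alike show -1.0 kcal/mol in the median for that change, eight of ten between -2.4 kcal/mol and -0.1 kcal/mol: this step lies over the upper end of that span. For a next step of this class computed alike: add the class's median to the barrier at M06-2X/def2-TZVP and allow for 1.4 kcal/mol: in eight of ten or more of these steps the sum lay that near the barrier at ωB97M-V/def2-TZVP. This step's own sum, 46.1 kcal/mol, misses its barrier at ωB97M-V/def2-TZVP by 1.6 kcal/mol: more than the allowance; with nothing added the two barriers lie 0.6 kcal/mol apart; this step is one of the 121 steps counted.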